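What sits at the reacting atoms, straight off the drawing: `C[Se@:5]([C@@H:9](C#N)[CH3:6])=[O:4]>>N#C[CH:9]=[CH2:6].C[Se:5][OH:4]`. The step drawn here, read from left to right, is a selenoxide syn elimination. In the reactant, Se5 carries a methyl group, the doubly bonded O4 and C9. C9 holds the cyano group, one hydrogen and C6, and C6 is a methyl carbon, with H6 among its hydrogens. Both Se5 and C9 are drawn as stereocentres. In the step, H6 passes from C6 to O4: H6-C6 breaks and H6-O4 forms. C9-Se5 breaks as well, which parts the selenium from the carbon chain. C6-C9 rises to a double bond, and that gives acrylonitrile. Se5-O4 drops to a single bond, and O4 ends up as the hydroxyl oxygen on Se5 in the second product. At the saddle point, H6, O4, Se5, C9 and C6 form a ring of five atoms. The geometries are those optimised in the gas phase, and a solvent model enters by single-point energies on them; every barrier here is an electronic energy at B3LYP-D3(BJ)/def2-SVP; as its zero a barrier has the reactant at its lowest located minimum. For this step a barrier of 17.5 kcal/mol in a conductor-like polarizable continuum model of acetonitrile stands beside one of 17.3 kcal/mol in the SMD (solvation model based on density) continuum model of acetonitrile: the change of model shifts the barrier by -0.2 kcal/mol. Looking at all 148 counted steps of this class, a median shift of -0.4 kcal/mol is found, and a span of -0.7 kcal/mol to -0.1 kcal/mol for eight of ten; this step is one of the counted; it lies within that span. If a further step of this class is in question, the class's rule gives that step's barrier in the SMD model of acetonitrile as the one in the conductor-like model of acetonitrile less 0.4 kcal/mol; the margin on that is 0.3 kcal/mol, the span's greatest distance from the median; the margin tells how well the one model's barrier can stand in for the other's, nothing on either model's accuracy; the margin of this class is larger than half of its median shift (0.3 kcal/mol against 0.4 kcal/mol): in eight of ten counted steps the barrier shifts the same way, by -0.7 kcal/mol at one end and -0.1 kcal/mol at the other, so the class gives the direction and not the size. Carried out on this step, the rule gives 17.5 kcal/mol less 0.4 kcal/mol, that is 17.1 kcal/mol, and the calculation in the SMD model of acetonitrile has 17.3 kcal/mol, a distance of 0.2 kcal/mol, inside the margin; the barrier in the conductor-like model of acetonitrile, left as it is, lies just as far from the value computed in the SMD model of acetonitrile, 0.2 kcal/mol. On the same geometries the more reliable ωB97M-V/def2-TZVP puts this step's gas-phase barrier 9.5 kcal/mol higher than B3LYP-D3(BJ)/def2-SVP does.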